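Look at this reaction with me: `c1ccccc1[C@@H]1CNc2nc(N)n[c:1](c2S1)[O-:4].C=C[CH2:2][Br:6]>>c1cccc(c1)[C@@H]1CNc2nc(n[c:1]([O:4][CH2:2]C=C)c2S1)N.[Br-:6]`. The forecaster thought that O4 would attack C2 opposite the bromine, in one step, with bromide leaving as the new bond forms. What happens here is a halide displacement at carbon by an aryloxide.

Read the drawing before anything else. The substrate has its negative charge on O4, and O4 is bonded to C1 of a six-membered ring with two nitrogens. An amino group stands on that ring. A second six-membered ring holds the sulfur, the carbon with the phenyl group and a nitrogen with its hydrogen. In the allyl bromide, C2 lies between the vinyl group and the bromine.

How hard should the attack be? The forecaster reasoned that the oxygen would be only a moderately strong nucleophile, because its charge should be spread over O4 and the ring nitrogens. It reasoned that the amino group and the sulfur would enrich the ring somewhat, and that the ring nitrogens would offset part of that gain. The forecaster argued that charge would have to gather on O4 for the attack, which should put the barrier above that of a simple alkoxide. The forecaster expected the vinyl group to stabilise the transition state through its pi system, and it judged bromide a good leaving group. Tightening the two partners should add a little free energy.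

What about the geometry? The forecaster expected a moderately exothermic step, since bromide should be a stable anion and a strong carbon-oxygen bond would be gained. It reasoned that the transition state should therefore be slightly early to central, with a stretched carbon-bromine bond and a long forming carbon-oxygen bond.

Now the calculation takes over. Behind both geometries and energies stands a neural network potential named OrbMol v2. For every energy below, barriers start from the complex of the two partners, in gas-phase free energy (298 K, 1 atm, low modes treated after Grimme), if nothing else is said.

How high is the climb, then? The computation finds a 13.9 kcal/mol barrier. The blind guess of 13.0 kcal/mol for the barrier lies 0.9 kcal/mol under the calculated value. The path started from a single starting conformer.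

Turn to the saddle point itself, which shows an angle O4-C2-Br6 of 166° in the transition structure. One note on the next numbers: GFN2-xTB gave charges and Wiberg bond orders.

Take C2-Br6, the bond that breaks. The optimised structures show C2-Br6 measuring 1.99 Å at the reactant end of the path and a C2-Br6 distance of 2.47 Å at the transition state. The guess of 2.33 Å for C2-Br6 is 0.14 Å shorter than the calculated value. Its electronic count at the transition state is C2-Br6 with a bond order of 0.47.

And the ring carbon that bears the oxygen? There you find C1-O4 with a bond order of 1.40.

Where has the charge gone? The substrate has given up charge at the saddle point, and the allyl bromide has taken up charge at the saddle point.

Take O4-C2, the bond that forms. The saddle point has O4-C2 with a bond order of 0.28 in the transition structure. The geometries show O4-C2 measuring 1.46 Å at the product end and an O4-C2 distance of 2.08 Å in the transition state. The forecast of 2.00 Å for O4-C2 is 0.08 Å shorter than the calculated value. The potential aims to copy ωB97M-V/def2-TZVPD.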